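What would a reader see first in `C=C[CH:2](N)[OH:9]` and `[O:3]=[CH2:6]`? The forecaster thought at once of a double hydrogen transfer with the polarities the wrong way round. It reasoned that the hydroxyl hydrogen H9, the protic one, would go to the carbonyl carbon C6. It reasoned likewise that the carbon-bound H2, the hydridic one, would go to the carbonyl oxygen O3.

What do the drawn structures say by themselves? C6-H9 and O3-H2 form. H9-O9 and H2-C2 break. The products are `[CH3:6][OH:3]` and `C=C[C:2](N)=[O:9]`. The carbon C2 carries an amino group, a vinyl group, the hydroxyl group and H2.

How high did the forecaster expect the barrier to be? The forecaster argued that neither transfer would be helped by complementary charges, so the cost should exceed that of a matched arrangement. It thought that the amino and vinyl groups on C2 would weaken the bond to H2, and that this should take something off the barrier again.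

Where did it expect the two breaking bonds to stand? The forecaster reasoned that H2 would be the easier atom to move, so its bond to C2 should be clearly stretched. It expected the hydroxyl H9 to be the difficult part, stretched as well but not given over to carbon.

And the look of the transition state? The forecaster expected a strong release of energy, since the product amide should be stabilised by its nitrogen and its vinyl group. It judged both stretches to be moderate, and it concluded that the transition state should be early.

The saddle point and the energies are the RGD1 data set's: electronic energies at B3LYP-D3/TZVP in the gas phase, each side as the set optimised it, each molecule on its own. The set assigned the saddle point to this reaction with a trained classifier and reports no path followed from it at a DFT level. Bond orders (Wiberg, IAO basis) and IAO charges are ours, at B3LYP-D3(BJ)/def2-SVP on the set's geometries.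

What does the geometry of the saddle point look like? The reacting atoms form a ring of six atoms. For the bond from carbon to hydrogen that breaks, the optimised structure has an H2-C2 distance of 1.42 Å at the transition state. On this length, the forecast of 1.30 Å for H2-C2 is 0.12 Å shorter than the calculated value and counts as a hit.

What about the hydroxyl bond? The same structure shows an H9-O9 distance of 1.08 Å. The forecast of 1.20 Å for H9-O9 is 0.12 Å longer than the calculated value and counts as a hit.

Where are the two new bonds? The calculation finds a C6-H9 distance of 1.58 Å and an O3-H2 distance of 1.16 Å.

How far has each bond come in its bond order? For the pair around H2: H2-C2 stands at 63% of its change in bond order, and O3-H2 stands at 60% of its change in bond order. For the pair around H9: H9-O9 stands at 28% of its change in bond order, and C6-H9 stands at 26% of its change in bond order. Over the whole set, the four forming and breaking bonds have made 44% of their change in bond order on average.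

Which kind of transition state is this, then? The blind forecast that the transition state would be early does not hold: this is a central transition state.

What of the two sides in energy? The computed balance is a -25.3 kcal/mol reaction energy. The way back has a reverse barrier of 65.2 kcal/mol above the separate products.

How high is the forward climb? In the calculation it is a barrier above the separate reactants that comes to 39.9 kcal/mol. Set against that number, the blind forecast of 60.0 kcal/mol for the barrier lies 20.1 kcal/mol over the calculated value. A second calculation, at the more reliable ωB97M-V/def2-TZVP//B3LYP-D3(BJ)/def2-SVP and with each molecule at its lowest located minimum, gives this step a forward barrier of 49.2 kcal/mol.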